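`CO[C:6]1=[CH:7][CH:4]=[CH:3]C1.C[CH:9]=[O:8]>>CO[C@@:6]12C[C@@H:3]([CH:4]=[CH:7]1)[C@@H:9](C)[O:8]2`

`CO[C:6]1=[CH:7][CH:4]=[CH:3]C1.FC(F)(F)[CH:9]=[O:8]>>CO[C@:6]12C[C@H:3]([CH:4]=[CH:7]1)[C@H:9](C(F)(F)F)[O:8]2`

The two reactions drawn here belong to one class: read from left to right, each is a hetero-Diels-Alder reaction of a diene with a heterodienophile.

The methyl member and the trifluoromethyl member share one diene, a cyclopentadiene that carries a methoxy group on C6. Its ring has double bonds between C6 and C7 and between C3 and C4, and a methylene carbon joins C3 to C6 to close the five-membered ring. The partner in each case is an aldehyde, with a carbon-oxygen double bond between C9 and O8. In both reactions two bonds form: C3-C9 forms between one end of the diene and the aldehyde carbon, and C6-O8 forms between the other end and the aldehyde oxygen. No pair of bonded atoms comes apart. C9-O8 drops to a single bond, C3-C4 drops to a single bond, C7-C6 drops to a single bond, and C4-C7 rises to a double bond. The one group that is changed stands directly on C9, an atom that gains a bond: a methyl group in the methyl member, a trifluoromethyl group in the trifluoromethyl member. Each product is bridged: a six-membered ring runs through C3, C4, C7, C6, O8 and C9, and the methylene carbon spans C3 and C6. Its double bond lies between C4 and C7, and C6 bears both the methoxy group and O8.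

No lower barrier is named where the two lie within 1.0 kcal/mol; all barriers here are electronic energies in the gas phase; the energies at both levels rest on the geometries optimised at B3LYP-D3(BJ)/def2-SVP; the zero of both barriers is the separated molecules.

For the methyl member the barrier at M06-2X/def2-TZVP is 16.3 kcal/mol, for the trifluoromethyl member it is 3.7 kcal/mol, a gap of 12.6 kcal/mol with the trifluoromethyl member as the lower.

The methyl member's barrier stands at 15.3 kcal/mol and the trifluoromethyl member's at 3.1 kcal/mol at ωB97M-V/def2-TZVP; between the two lies a gap of 12.2 kcal/mol, the trifluoromethyl member being the lower.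

From M06-2X/def2-TZVP to ωB97M-V/def2-TZVP the methyl member's barrier moves by -1.0 kcal/mol and the trifluoromethyl member's by -0.6 kcal/mol: the gap (the trifluoromethyl member's barrier less the methyl member's) goes from -12.6 kcal/mol to -12.2 kcal/mol and so moves by 0.4 kcal/mol.

For the 527 pairs counted in this class, which 530 reactions make up, by size, the median move is 0.5 kcal/mol for a barrier and 0.2 kcal/mol for a gap, and eight gaps of ten move by 0.4 kcal/mol or less; where the gap is called at M06-2X/def2-TZVP, in 379 pairs, the order holds at ωB97M-V/def2-TZVP in 361, turns in none and is too close to call in 18; this pair is one of those counted.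

Should a further pair of this class come up, what the gap is at M06-2X/def2-TZVP serves as the estimate at ωB97M-V/def2-TZVP, and 0.4 kcal/mol is what eight of ten keep within; a single barrier is another matter: its median move, 0.5 kcal/mol, is at least twice the gap's, 0.2 kcal/mol; how true either level is lies outside these numbers.

This pair's own move of the gap, 0.4 kcal/mol, lies within the 0.4 kcal/mol of eight in ten; and the order stands: the lower barrier is the trifluoromethyl member's at M06-2X/def2-TZVP and at ωB97M-V/def2-TZVP.

How often such an estimate holds was counted on some computed cases of the class; for further cases it may hold less often.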